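Can you walk me through this reaction, from the two starting molecules to the ring?

Gladly. Let us begin with the drawing itself, and take it one atom at a time. The reaction as drawn is `CC(C)(C)/[CH:1]=[N+:2](/C)[O-:5].FC(F)(F)[CH:6]=[CH2:8]>>CC(C)(C)[C@H:1]1[N:2](C)[O:5][C@@H:6](C(F)(F)F)[CH2:8]1`. On the left, C1 carries a tert-butyl group and one hydrogen, and it is double-bonded to N2. N2 carries a methyl group and O5; it has a formal positive charge, and O5 a formal negative charge. In the second molecule, C6 carries the trifluoromethyl group and one hydrogen, and it is double-bonded to C8, a methylene end. So C1 and C6 each bear a group, while C8 bears only hydrogens.

The step drawn here, read from left to right, is a 1,3-dipolar cycloaddition of a nitrone to an alkene.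

Now compare the two sides of the drawing. On the right, C1 is joined to C8 and O5 is joined to C6, so C1-C8 and O5-C6 are the two bonds that form. Both C1-N2 and C8-C6 drop to a single bond in the drawing. The new ring holds five atoms: C1, N2, O5, C6 and C8. N2 and O5 carry no formal charge on the right. The tert-butyl group stays on C1 and the trifluoromethyl group stays on C6. The path we follow runs through the exo transition state, with the trifluoromethyl group as the reference group.

Two things stay open, and we take them as they come: where on the path the transition state lies, and how high the climb is. Before we set off, two conventions. The level is B3LYP-D3(BJ)/def2-SVP in the gas phase, the energies are given in electronic energy and a barrier is counted from the complex of the two partners, unless something else is named. Bond orders are Wiberg bond orders in the IAO basis.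

Now keep your eye on the pairs C1 with C8 and O5 with C6, the atoms between which the new bonds form. 23% into the stretch of the path in which the bonds change, the electronic energy at B3LYP-D3(BJ)/def2-SVP in the gas phase stands at 12.3 kcal/mol above the complex of the two partners; C1-C8 is 2.55 Å long (bond order 0.12), O5-C6 is 2.43 Å long (0.11).

Where does the transition state lie? 51% of the stretch of the path in which the bonds change lies before the transition state.

How high does it stand? In the calculation the climb comes to a barrier of 17.3 kcal/mol in electronic energy above the complex of the two partners at B3LYP-D3(BJ)/def2-SVP in the gas phase. Beside it stands a barrier of 21.1 kcal/mol in electronic energy above the complex of the two partners at ωB97M-V/def2-TZVP//B3LYP-D3(BJ)/def2-SVP in the gas phase.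

And how far have the two forming bonds come at that point? The two forming bonds have made 37% of their change in bond order at the transition state, on average: by that measure (under 40% early, over 60% late) it is early; where it lies on the way, in per cent of the stretch, is another measure. Along the path the bonds change in one stage.

Now look once more at C1-C8 and O5-C6. 75% into the stretch of the path in which the bonds change, the electronic energy at B3LYP-D3(BJ)/def2-SVP in the gas phase stands at 7.3 kcal/mol above the complex of the two partners; C1-C8 is 1.81 Å long (bond order 0.79), O5-C6 is 1.91 Å long (0.63).

The point at 75% of that stretch is not the path's end: its energy stands 31.4 kcal/mol above the minimum at the product end of the path. The calculation gives a reaction energy of -24.1 kcal/mol in electronic energy between the minima at the two ends of the path at B3LYP-D3(BJ)/def2-SVP in the gas phase.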